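Two bonds have to be made in `CC[CH:1]=[N+:5]=[N-:2].COC[C:7]#[C:9]C>>CC[C@H:1]1[N:5]=[N:2][C:9](C)=[C:7]1COC`: C1-C7 and N2-C9. Nothing drawn has to be cut right through, but C1-N5 drops to a single bond, and the triple bond between C7 and C9 ends as a double bond in the ring. N5 and N2 are joined by a double bond on both sides of the arrow.

Read the left side as a chemist who has to make this ring. C1 carries an ethyl group and one hydrogen and is joined to N5, the middle nitrogen of the diazo unit, with N2 at its end. N5 bears the formal plus charge and N2 the formal minus charge. In the alkyne, C7 carries the methoxymethyl group and C9 carries a methyl group. On the right, C1, N5, N2, C9 and C7 make a five-membered ring. C1 now has four different neighbours, the ethyl group, a hydrogen, N5 and C7, and it is drawn with one handedness. The formal charges are gone from the drawing. C7 joins C1 and C9 joins N2, so the ring carbon with the methoxymethyl group is the neighbour of C1, and the ring carbon with the methyl group is the neighbour of N2.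

As drawn, from left to right, this step is a 1,3-dipolar cycloaddition of a diazo compound to an alkyne.

What the drawing leaves open is how high the climb to that ring is and where its top lies. For the numbers, energies are given in electronic energy at B3LYP-D3(BJ)/def2-SVP in the gas phase and a barrier is counted from the complex of the two partners, unless something else is named. For the bonds, by bond order is meant the Wiberg bond order in the IAO basis, by charge the IAO charge.

The atoms to watch are C1 with C7 and N2 with C9: at 2% of the stretch of the path in which the bonds change, the electronic energy at B3LYP-D3(BJ)/def2-SVP in the gas phase is 10.0 kcal/mol above the complex of the two partners, with C1-C7 at 2.64 Å (bond order 0.06), N2-C9 at 2.63 Å (0.06).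

How high is the top of the path? It comes out as a barrier of 16.3 kcal/mol at B3LYP-D3(BJ)/def2-SVP in the gas phase, in electronic energy, above the complex of the two partners. Beside it stands a barrier of 18.2 kcal/mol at ωB97M-V/def2-TZVP//B3LYP-D3(BJ)/def2-SVP in the gas phase, in electronic energy, above the complex of the two partners.

Where does the transition state lie? The transition state comes at 32% of the stretch of the path in which the bonds change. How far have the two forming bonds come there? Early or late is judged here by the bond orders: on average the two forming bonds have come 25% of their way at the transition state (early under 40%, late over 60%), which makes it early; the place on the way, in per cent of the stretch, is a second measure. The path has a single stage.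

Now C1-C7 and N2-C9 again, on the other side of the transition state: at 50% of the stretch of the path in which the bonds change, the electronic energy at B3LYP-D3(BJ)/def2-SVP in the gas phase is 11.4 kcal/mol above the complex of the two partners, with C1-C7 at 2.07 Å (bond order 0.54), N2-C9 at 2.13 Å (0.46). The point at 50% of that stretch is not the path's end: its energy stands 63.0 kcal/mol above the minimum at the product end of the path. The step as a whole carries a reaction energy of -51.6 kcal/mol at B3LYP-D3(BJ)/def2-SVP in the gas phase, in electronic energy, between the minima at the two ends of the path.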